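`CC(C)(C)[C:7]1=[CH:11][C@H:6]2[C:3](C)=[CH:10][C@@H:8]1[C:5](=O)[O:1]2`

On C8 sits the carbonyl carbon C5, and on C6 sits the ring oxygen O1. These two atoms are bonded to each other and make up the ester bridge of `C[C:3]1=[CH:10][C@@H:8]2[C:5](=O)[O:1][C@H:6]1[CH:11]=[C:7]2C(C)(C)C`. Next to C8 stands C7, which bears the tert-butyl group and is double-bonded to C11, and C11 is bonded to C6. On its other side C8 is bonded to C10, which is double-bonded to C3. C3 carries a methyl group and closes the ring by its bond to C6. Both C8 and C6 carry one hydrogen each.

Which bonds have to go? C8-C5 and C6-O1 break in the same step, written with labels as `CC(C)(C)[C:7]1=[CH:11][C@H:6]2[C:3](C)=[CH:10][C@@H:8]1[C:5](=O)[O:1]2>>CC(C)(C)[c:7]1[cH:8][cH:10][c:3](C)[cH:6][cH:11]1.O=[C:5]=[O:1]`. The bridge leaves as carbon dioxide, `O=C=O`. The ring of C3, C10, C8, C7, C11 and C6 stays behind as the benzene ring of `Cc1ccc(C(C)(C)C)cc1`. All five members share this change.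

What differs between the members? Only the group on C7 does. C7 stands one bond away from C8 and two bonds away from C6, by way of C11. Three members attach a ring to C7 through a ring carbon: the 2-thienyl member `CC1=C[C@@H]2C(=O)O[C@H]1C=C2c1cccs1`, the 2-pyridyl member `CC1=C[C@H]2C(=O)O[C@@H]1C=C2c1ccccn1` and the 4-nitrophenyl member `CC1=C[C@@H]2C(=O)O[C@H]1C=C2c1ccc([N+](=O)[O-])cc1`. The tert-butyl member attaches a saturated carbon that bears three methyl groups. The dimethoxyboryl member `COB(OC)C1=C[C@H]2OC(=O)[C@@H]1C=C2C` attaches boron, which is bonded to two methoxy groups.

What order of barriers should these groups give? The forecaster reasoned that a conjugating group on C7 should ease the reaction if it could take up electron density building at C8, a mistaken premise, since conjugation would spread such density to C11 and C3, not to C7 or its group. From that premise it reasoned that electron-withdrawing conjugating groups should help most. The 4-nitrophenyl group was expected lowest because its strongly withdrawing ring would be in full conjugation with C7. The 2-pyridyl group should come next as a slightly weaker withdrawing ring. The 2-thienyl group would conjugate well, but the forecaster thought that its electron-rich ring would help less. The forecaster expected the dimethoxyboryl group above the aryl groups because its two methoxy groups should largely fill the empty orbital on boron. The tert-butyl group should give the highest barrier because it would offer neither conjugation nor inductive withdrawal.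

How high are the barriers? Energies are given in electronic energy at ωB97M-V/def2-TZVP//B3LYP-D3(BJ)/def2-SVP in the gas phase, unless something else is named, and a barrier is counted from the reactant at its lowest located minimum. The blind forecast that the barriers would rise in the order the 4-nitrophenyl member, the 2-pyridyl member, the 2-thienyl member, the dimethoxyboryl member and the tert-butyl member does not hold: in rising order of the barrier in electronic energy above the reactant at its lowest located minimum at ωB97M-V/def2-TZVP//B3LYP-D3(BJ)/def2-SVP in the gas phase: the 4-nitrophenyl member, 18.9 kcal/mol, and the 2-pyridyl member, 19.3 kcal/mol, and the 2-thienyl member, 19.4 kcal/mol, and the tert-butyl member, 19.7 kcal/mol, about the same; the dimethoxyboryl member, 21.4 kcal/mol. Across the five members this comes to a range of 2.5 kcal/mol between the lowest and the highest value of the barrier in electronic energy above the reactant at its lowest located minimum at ωB97M-V/def2-TZVP//B3LYP-D3(BJ)/def2-SVP in the gas phase in the series. The functional used for the geometries yields a range of 2.7 kcal/mol between the lowest and the highest value of the barrier in electronic energy above the reactant at its lowest located minimum at B3LYP-D3(BJ)/def2-SVP in the gas phase in the series.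

Which other quantity changes from member to member? Start with the reaction energy. In rising order of the reaction energy in electronic energy between the separate, relaxed molecules of the two sides at ωB97M-V/def2-TZVP//B3LYP-D3(BJ)/def2-SVP in the gas phase: the 4-nitrophenyl member, -42.2 kcal/mol; the 2-thienyl member, -41.1 kcal/mol, and the 2-pyridyl member, -41.0 kcal/mol, about the same; the dimethoxyboryl member, -39.7 kcal/mol; the tert-butyl member, -38.4 kcal/mol.

The next questions concern the bonds themselves, and for them by bond order is meant the Wiberg bond order in the IAO basis, by charge the IAO charge, at B3LYP-D3(BJ)/def2-SVP. How far have the two breaking bonds come at the saddle point? The transition state is early in all five members. On average the two breaking bonds stand at 39% of their change in bond order at the transition state of the tert-butyl member, and on average the two breaking bonds stand at 38% of their change in bond order at the transition state of the 2-thienyl member. On average the two breaking bonds stand at 37% of their change in bond order at the transition state of the 2-pyridyl member, and on average the two breaking bonds stand at 39% of their change in bond order at the transition state of the dimethoxyboryl member. On average the two breaking bonds stand at 38% of their change in bond order at the transition state of the 4-nitrophenyl member.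

What does this look like as a distance? One of the two bonds, C6-O1, can be read that way. The optimised structures have a C6-O1 distance of 1.96 Å at the transition state of the tert-butyl member, a C6-O1 distance of 1.95 Å at the transition state of the 2-thienyl member and a C6-O1 distance of 1.95 Å at the transition state of the 2-pyridyl member. The remaining two members have a C6-O1 distance of 1.95 Å at the transition state of the dimethoxyboryl member and a C6-O1 distance of 1.94 Å at the transition state of the 4-nitrophenyl member.

How evenly do the two bonds change? The calculation assigns a synchronicity of 0.67 at the transition state of the tert-butyl member, a synchronicity of 0.65 at the transition state of the 2-thienyl member and a synchronicity of 0.65 at the transition state of the 2-pyridyl member. The series goes on with a synchronicity of 0.70 at the transition state of the dimethoxyboryl member and a synchronicity of 0.67 at the transition state of the 4-nitrophenyl member. Bond by bond, at the transition state of the tert-butyl member, C8-C5 is less advanced than C6-O1, and at the transition state of the 2-thienyl member, C8-C5 is less advanced than C6-O1. At the transition state of the 2-pyridyl member, C8-C5 is less advanced than C6-O1, and C6-O1 is further along than C8-C5 at the transition state of the dimethoxyboryl member. At the transition state of the 4-nitrophenyl member, C6-O1 is further along than C8-C5.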